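`O=C[C:4]([CH:5]=[CH2:7])=[CH2:6].C[C:9](c1ccco1)=[S:3]`

The ring of atoms in which the bonds change holds six atoms, C6, C4, C5, C7, S3 and C9, and the formyl member draws it in `O=C[C:4]([CH:5]=[CH2:7])=[CH2:6].C[C:9](c1ccco1)=[S:3]>>C[C@:9]1(c2ccco2)[CH2:6][C:4](C=O)=[CH:5][CH2:7][S:3]1`. The two ends of the diene are C6 and C7, and the thione brings in C9 and S3. C6-C9 forms at one side of the ring and C7-S3 forms at the other. In the same step C4-C5 rises to a double bond, while C6-C4, C5-C7 and C9-S3 each drop to a single bond. The cyano member replaces the formyl group of that diene by a cyano group, which gives `[CH2:7]=[CH:5][C:4](=[CH2:6])C#N` as the partner of the same thione, `CC(=S)c1ccco1`. Nothing else in the two reactions differs. The group stands on C4, a ring atom that takes part in neither of the two new bonds. C4 is bonded directly to C6, which gains one of them, and it lies two bonds from C7.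

What does the exchange of one group for the other do to the barrier? Does it show at C6-C9, beside the group, or at C7-S3, at the other end of the diene? For the energies that come next, energies are given in electronic energy at ωB97M-V/def2-TZVP//B3LYP-D3(BJ)/def2-SVP in the gas phase and a barrier is counted from the separated molecules, unless something else is named. The members are compared by their exo transition states, and the endo ones are left out. Between the two dienes, going from the cyano member to the formyl member lowers the barrier in electronic energy above the separated molecules at ωB97M-V/def2-TZVP//B3LYP-D3(BJ)/def2-SVP in the gas phase by 1.6 kcal/mol, from 14.0 kcal/mol to 12.4 kcal/mol.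

To follow how far each bond has travelled at the saddle point, note that bond orders are Wiberg bond orders in the IAO basis, at B3LYP-D3(BJ)/def2-SVP. On the position of the saddle point along the path, the transition state is early in both members. The bond beside the group is the place to begin. C6-C9 at the transition state of the cyano member, 2.43 Å, is longer than that bond at the transition state of the formyl member, 2.38 Å. In terms of bond order, the share of its change in bond order that C6-C9 has made at the transition state of the cyano member, 29%, and that at the transition state of the formyl member, 30%, are about the same. The other end of the diene comes next. C7-S3 at the transition state of the cyano member, 2.30 Å, is shorter than that bond at the transition state of the formyl member, 2.37 Å. How far has this bond come in each member? C7-S3 has covered 48% of the way to its product bond order at the transition state of the cyano member, and C7-S3 has covered 43% of the way to its product bond order at the transition state of the formyl member. Inside the cyano member, how do the two new bonds stand to each other? At the transition state of the cyano member, C6-C9 is less advanced than C7-S3.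

Both reactions end in a six-membered ring that contains sulfur, `C[C@:9]1(c2ccco2)[CH2:6][C:4](C=O)=[CH:5][CH2:7][S:3]1` for the formyl member and `C[C@@:9]1(c2ccco2)[CH2:6][C:4](C#N)=[CH:5][CH2:7][S:3]1` for the cyano member. Where the step ends, the reaction energy in electronic energy between the separate, relaxed molecules of the two sides at ωB97M-V/def2-TZVP//B3LYP-D3(BJ)/def2-SVP in the gas phase for the cyano member, -38.6 kcal/mol, is higher than that for the formyl member, -41.3 kcal/mol. A second pair of barriers stands beside the first: the barrier in electronic energy above the separated molecules at B3LYP-D3(BJ)/def2-SVP in the gas phase for the formyl member, 6.7 kcal/mol, is lower than that for the cyano member, 7.9 kcal/mol. How does the C7-S3 distance at the transition state go with the barrier in this pair?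

In this pair the lower barrier in electronic energy above the separated molecules at ωB97M-V/def2-TZVP//B3LYP-D3(BJ)/def2-SVP in the gas phase goes with the longer C7-S3 distance at the transition state.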